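`C[C:6]1(C)[C:3](=O)[CH:5]=[C:2]1c1ncco1`

Notes on the opening of a four-membered ring. There is one bond to break and none to make: C3-C6, in `C[C:6]1(C)[C:3](=O)[CH:5]=[C:2]1c1ncco1>>C[C:6](C)=[C:2](c1ncco1)[CH:5]=[C:3]=O`.

Reading the left side, the ring runs C2, C5, C3, C6. C3 carries the carbonyl oxygen, C5 carries the lone ring hydrogen, and C6 carries the two methyl groups. C2 carries the oxazole ring, attached through the carbon that lies between its nitrogen and its oxygen.

On the right side, the ring is gone. C5-C2 drops to a single bond, C3-C5 rises to a double bond, and C2-C6 rises to a double bond. C3 now has double bonds to both oxygen and C5.

The step drawn here, read from left to right, is an electrocyclic ring opening of a cyclobutenone to a vinylketene.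

Questions to settle: how high is the saddle point between these two structures? From which point is that height counted? What becomes of the number when the geometries stay fixed and only the energy method changes? And where does the step end up relative to its start?

Convention for everything below: unless the sentence names something else, read every energy as electronic energy at ωB97M-V/def2-TZVP on geometries from B3LYP-D3(BJ)/def2-SVP in the gas phase and every barrier as measured from the reactant at its lowest located minimum.

For this ring opening, the calculation finds a barrier that comes to 32.2 kcal/mol in electronic energy above the reactant at its lowest located minimum at ωB97M-V/def2-TZVP//B3LYP-D3(BJ)/def2-SVP in the gas phase.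

Next, the starting point. This step has one molecule on each side. The reactant end of the path has a minimum of its own, and counting from there the step shows a barrier that comes to 32.2 kcal/mol in electronic energy above the minimum at the reactant end of the path at ωB97M-V/def2-TZVP//B3LYP-D3(BJ)/def2-SVP in the gas phase.

Now the energy method, all values side by side: with the saddle point and the minima on both sides kept as optimised at B3LYP-D3(BJ)/def2-SVP, the barrier in electronic energy above the reactant at its lowest located minimum in the gas phase comes to 28.6 kcal/mol at B3LYP-D3(BJ)/def2-SVP, 29.0 kcal/mol at B3LYP/6-31G(d), 32.1 kcal/mol at M06-2X/6-31G(d), 31.3 kcal/mol at PBE0-D3(BJ)/def2-SVP and 32.2 kcal/mol at ωB97M-V/def2-TZVP.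

Each shift is worth writing down on its own. To begin with, going from B3LYP-D3(BJ)/def2-SVP to B3LYP/6-31G(d)//B3LYP-D3(BJ)/def2-SVP, in electronic energy in the gas phase, moves the barrier, counted from the reactant at its lowest located minimum, by 0.4 kcal/mol: the two values count as about the same. The second comparison: going from B3LYP-D3(BJ)/def2-SVP to M06-2X/6-31G(d)//B3LYP-D3(BJ)/def2-SVP, in electronic energy in the gas phase, raises the barrier, counted from the reactant at its lowest located minimum, by 3.5 kcal/mol. The third comparison: going from B3LYP-D3(BJ)/def2-SVP to PBE0-D3(BJ)/def2-SVP//B3LYP-D3(BJ)/def2-SVP, in electronic energy in the gas phase, raises the barrier, counted from the reactant at its lowest located minimum, by 2.7 kcal/mol.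

Last, where the step leads.

The ring opening has a 0.4 kcal/mol reaction energy in electronic energy between the minima at the two ends of the path at B3LYP-D3(BJ)/def2-SVP in the gas phase.

It also has a 2.8 kcal/mol reaction energy in electronic energy between the minima at the two ends of the path at ωB97M-V/def2-TZVP//B3LYP-D3(BJ)/def2-SVP in the gas phase.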